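`O=[C:2]([N:4]=[N+:7]=[N-:3])[C:9]1(c2ccccn2)CCC1>>[N:3]#[N:7].O=[C:2]=[N:4][C:9]1(c2ccccn2)CCC1`

`O=[C:2]([N:4]=[N+:7]=[N-:3])[C:9]1(c2ccncc2)CCC1>>[N:3]#[N:7].O=[C:2]=[N:4][C:9]1(c2ccncc2)CCC1`

The pair shown is made of two reactions of a single class: from left to right as drawn, a Curtius rearrangement each time.

The single change between the two structures is the place of the nitrogen in the pyridine ring: in the 2-pyridyl member it stands next to the ring carbon bonded to C9, and in the 4-pyridyl member it stands across the ring from that carbon. Everything from here on goes for both members unless noted. Left-hand side: one molecule, an acyl azide. C2 carries the carbonyl oxygen and the chain N4, N7, N3, and it is bonded to C9, a carbon of a cyclobutane ring. Right-hand side: two molecules, dinitrogen built from N3 and N7, and an isocyanate in which N4 stands between C2 and C9.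

Now the bonds. C9-N4 is new on the right-hand side. C9-C2 is gone, and so is N4-N7. C2-N4 rises to a double bond, and N7-N3 is now the triple bond of dinitrogen.

Where the varied group sits: the pyridyl group stands directly on C9 on both sides, so it is on an atom whose bonds change. Only C9 separates it from C2 on the left-hand side and from N4 on the right-hand side. Its ring nitrogen has no bond that changes, in either member.

Lower means more negative or less positive, and a lower member is named only where the two differ by more than 1.0 kcal/mol; both reaction energies are defined alike: the difference between the separate, relaxed molecules of the two sides, with the left-hand side subtracted; only the kind of energy changes; level and medium stay B3LYP-D3(BJ)/def2-SVP and the gas phase; the same structures, optimised at B3LYP-D3(BJ)/def2-SVP, are used for both kinds of energy, and the harmonic frequencies come from that level; each free energy is that of ideal gases at 1 atm and 298.15 K; where one molecule becomes two, vibration is traded for the free motion of a further molecule, and the entropy so gained puts the reaction energy in free energy below the electronic one.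

In electronic energy the 2-pyridyl member shows a reaction energy of -46.3 kcal/mol, the 4-pyridyl member one of -43.5 kcal/mol, so that the 2-pyridyl member lies 2.8 kcal/mol lower.

The reaction energies in free energy are -58.6 kcal/mol (the 2-pyridyl member) and -56.4 kcal/mol (the 4-pyridyl member); the 2-pyridyl member's reaction energy is the lower of the two, by 2.2 kcal/mol.

Run the 4-pyridyl member's reaction forwards and the 2-pyridyl member's backwards, on paper: the energy of that exchange is the 4-pyridyl member's reaction energy less the 2-pyridyl member's.

On going from electronic energy to free energy the reaction energy of the 2-pyridyl member shifts by -12.3 kcal/mol, the one of the 4-pyridyl member by -12.9 kcal/mol; with its sign, the difference is +2.8 kcal/mol before and +2.2 kcal/mol after the change, 0.6 kcal/mol apart.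

The count for this class covers 297 pairs built from 203 reactions: the median sizes are 12.7 kcal/mol for the shift of a reaction energy and 0.4 kcal/mol for the change of a difference; in eight pairs out of ten the change stays at 0.8 kcal/mol or less; ranking is possible in electronic energy for 148 pairs: in free energy the ranking comes out the same in 126, opposite in none, too close to call in 22; this pair was itself counted.

For a pair of the class that was not counted, take the difference in free energy to be its value in electronic energy: within 0.8 kcal/mol of that value eight times out of ten; the ranking is kept in 126 of 148 ranked pairs; for a single reaction energy the median shift is 12.7 kcal/mol, two times the difference's 0.4 kcal/mol or more; what is measured is the change of the kind of energy, not the error of the harmonic treatment.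

For this pair the rule is off by 0.6 kcal/mol, a miss within the 0.8 kcal/mol that covers eight pairs in ten; the ranking is the same both times: the 2-pyridyl member lies lower in electronic energy and in free energy.

How often such an estimate holds was counted on some computed cases of the class; for further cases it may hold less often.

For steps of this kind the more reliable ωB97M-V/def2-TZVP puts the electronic reaction energy about 9 kcal/mol lower than B3LYP-D3(BJ)/def2-SVP does.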